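In `FC(F)(F)[C:5]([CH:4]=[CH2:1])=[CH2:3].C[C:6](C(=O)C(F)(F)F)=[CH2:8]>>C[C@@:6]1(C(=O)C(F)(F)F)[CH2:1][CH:4]=[C:5](C(F)(F)F)[CH2:3][CH2:8]1` two bonds form, C1-C6 and C3-C8. Around them, C1-C4, C5-C3 and C6-C8 each drop to a single bond, and C4-C5 rises to a double bond. The step drawn here, read from left to right, is a Diels-Alder reaction.

Reading the product as a chemist reads a drawing, the new ring holds six carbons: C1, C4, C5, C3, C8 and C6. C5 carries the trifluoromethyl group, and C6 carries the methyl and the trifluoroacetyl groups. At the transition state the reacting atoms form a ring of six atoms, and its shape is endo, with the trifluoroacetyl carbonyl s-cis to the reacting C6-C8 double bond.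

Anyone planning this reaction has some plain questions. How high is the climb to that transition state? How much does the figure depend on the method used to get it? What does a surrounding solvent do to it? And where does the step end up?

For the figures that come next, unless something else is named, an energy here is an electronic energy at ωB97M-V/def2-TZVP on geometries from B3LYP-D3(BJ)/def2-SVP in the gas phase and a barrier is counted from the separated molecules. On those terms, the calculation arrives at a barrier of 15.1 kcal/mol in electronic energy above the separated molecules at ωB97M-V/def2-TZVP//B3LYP-D3(BJ)/def2-SVP in the gas phase.

That is one figure for this saddle point, and the same structure carries others. What happens when only the method changes? Keeping the structures of the saddle point and of the minima on both sides as B3LYP-D3(BJ)/def2-SVP gave them, the barrier in electronic energy above the separated molecules in the gas phase is 6.6 kcal/mol at B3LYP-D3(BJ)/def2-SVP, 5.2 kcal/mol at PBE0-D3(BJ)/def2-SVP, 13.5 kcal/mol at ωB97X-D/6-311+G(d,p), 15.6 kcal/mol at ωB97X-D/def2-TZVP and 15.1 kcal/mol at ωB97M-V/def2-TZVP.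

Now take each method against the one that built the structures. For the first, in electronic energy in the gas phase, the change from B3LYP-D3(BJ)/def2-SVP to PBE0-D3(BJ)/def2-SVP//B3LYP-D3(BJ)/def2-SVP lowers the barrier, counted from the separated molecules, by 1.4 kcal/mol. For the next, in electronic energy in the gas phase, the change from B3LYP-D3(BJ)/def2-SVP to ωB97X-D/6-311+G(d,p)//B3LYP-D3(BJ)/def2-SVP raises the barrier, counted from the separated molecules, by 6.9 kcal/mol. And for the third, in electronic energy in the gas phase, the change from B3LYP-D3(BJ)/def2-SVP to ωB97X-D/def2-TZVP//B3LYP-D3(BJ)/def2-SVP raises the barrier, counted from the separated molecules, by 9.0 kcal/mol.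

Then comes the solvent, with two models for each of two solvents. In the calculation, going from the gas phase to a conductor-like polarizable continuum model of toluene at B3LYP-D3(BJ)/def2-SVP, in electronic energy, moves the barrier, counted from the separated molecules, by 0.5 kcal/mol: the two values count as about the same. With the other model, going from the gas phase to the SMD (solvation model based on density) continuum model of toluene at B3LYP-D3(BJ)/def2-SVP, in electronic energy, moves the barrier, counted from the separated molecules, by 0.4 kcal/mol: the two values count as about the same. Turning to the second solvent, going from the gas phase to a conductor-like polarizable continuum model of acetonitrile at B3LYP-D3(BJ)/def2-SVP, in electronic energy, lowers the barrier, counted from the separated molecules, by 1.2 kcal/mol. With its other model, going from the gas phase to the SMD (solvation model based on density) continuum model of acetonitrile at B3LYP-D3(BJ)/def2-SVP, in electronic energy, lowers the barrier, counted from the separated molecules, by 1.8 kcal/mol.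

That leaves the far end of the path, the ring itself. The step shows a -41.8 kcal/mol reaction energy in electronic energy between the minima at the two ends of the path at B3LYP-D3(BJ)/def2-SVP in the gas phase. It also shows a -44.2 kcal/mol reaction energy in electronic energy between the minima at the two ends of the path at ωB97M-V/def2-TZVP//B3LYP-D3(BJ)/def2-SVP in the gas phase.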